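The groups on the reacting atoms can be read from the reaction as drawn, `c1cc([C@@H:7]([C:8]#[CH:9])[O:3][CH:1]=[CH2:2])ccn1>>c1cc([CH:7]=[C:8]=[CH:9][CH2:2][CH:1]=[O:3])ccn1`. In `[CH:9]#[C:8][C@@H:7]([O:3][CH:1]=[CH2:2])c1ccncc1`, C7 carries one hydrogen, a pyridine ring joined through the ring carbon opposite its nitrogen, an ethynyl group made up of C8 and C9, and the oxygen O3; it is a stereocentre as drawn. O3 in turn carries a vinyl group made up of C1 and C2. The step drawn here, read from left to right, is a propargyl Claisen-type [3,3]-sigmatropic rearrangement to an allene. The reactant is a vinyl ether of a secondary propargylic alcohol. The reacting atoms are C1, C2, O3, C7, C8 and C9, joined in the reactant as an open chain that runs from C2 through C1, O3, C7 and C8 to C9. C2, at one end of this chain, is a methylene end, and C9, at the other end, bears one hydrogen. C2-C9 forms and joins these two ends, while O3-C7 breaks at the middle of the chain. At the saddle point the reacting atoms form a ring of six atoms. C1-O3 rises to a double bond, and C2-C1 drops to a single bond. C7-C8 rises to a double bond, and C8-C9, a triple bond in the reactant, is a double bond in the product. C1 now belongs to an aldehyde group and is linked through the methylene carbon C2 to C9. C8 bears no hydrogen and stands between two double bonds, and C7, which keeps its hydrogen and the pyridine ring, is no longer a stereocentre. Geometries from B3LYP-D3(BJ)/def2-SVP; on them electronic energies in the gas phase, barriers from the reactant at its lowest located minimum. This step's barrier reads 24.7 kcal/mol at B3LYP-D3(BJ)/def2-SVP and 30.5 kcal/mol at ωB97M-V/def2-TZVP, a move by +5.8 kcal/mol. Of its class 112 steps are computed alike: for them that move has a median of +4.7 kcal/mol, and eight of ten lie between +4.0 kcal/mol and +6.5 kcal/mol: this step lies inside that span. In eight of ten or more of these steps the class's median, added to the barrier at B3LYP-D3(BJ)/def2-SVP, gave the barrier at ωB97M-V/def2-TZVP to within 1.8 kcal/mol: on a next step of the class computed alike allow for that much. This step's own sum, 29.4 kcal/mol, misses its barrier at ωB97M-V/def2-TZVP by 1.1 kcal/mol: within the allowance.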